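A: The bonds to make and break can be read from this reaction: `CC(C)[n:2]1[n:9][c:3](-c2ccccc2)[o:6][c:1]1=O>>CC(C)[N-:2][N+:9]#[C:3]c1ccccc1.O=[C:1]=[O:6]`. C3-O6 breaks and N2-C1 breaks, and no bond forms between atoms that started apart.

B: And the bonds that stay but change?

A: C1-O6 rises to a double bond. C1 already holds its exocyclic oxygen by a double bond, and those two oxygens on C1 make up the carbon dioxide.

B: What is the reactant, atom by atom?

A: It is a single ring of five atoms, carrying an isopropyl group, a phenyl group and an exocyclic carbonyl oxygen. Going round it, N2 bears the isopropyl group and is joined to N9. N9 is double-bonded to C3, which bears the phenyl group and is joined to O6. O6 is joined to C1, the carbonyl carbon, and C1 is joined to N2.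

B: What remains once C1 and O6 have left?

A: An open chain: the isopropyl group on N2, then N9, then C3 with the phenyl group. C3-N9 is drawn as a triple bond there, with a formal positive charge on N9 and a formal negative charge on N2.

B: Which partners does C3 have at the end?

A: C3 parts from O6 and keeps N9 and the phenyl group. N2 and N9 are neighbours in the reactant and in the product.

B: How high is this step?

A: Energies are electronic, at B3LYP-D3(BJ)/def2-SVP; the barrier is counted from the minimum at the reactant end of the path; each number in a solvent rests on single points at the gas-phase geometries and is set against the gas phase; 0.5 kcal/mol or less counts as about the same. The calculation gives the step a barrier of 54.3 kcal/mol in the gas phase.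

B: With the conductor-like model, acetonitrile lowers the barrier by 4.3 kcal/mol; toluene lowers it by 2.2 kcal/mol.

A: With SMD, acetonitrile lowers the barrier by 3.5 kcal/mol; toluene lowers it by 1.7 kcal/mol.

B: The two continuum models part most for acetonitrile: SMD gives a barrier 0.8 kcal/mol higher than the conductor-like model.

A: The phenyl group stays on C3 at both ends of the step. The charges are IAO charges.

B: The labelled atoms are, as drawn, the ring atoms N2, N9, C3, O6 and C1; at them C3-O6 and N2-C1 break, C1-O6 rises to a double bond, and C3-N9 is drawn as a triple bond in the product.

A: Signs aside, the labelled atoms bear about as much charge at the transition state as at the reactant end of the path. Take 100 steps computed alike whose labelled atoms bear about as much charge, signs aside, at the transition state: acetonitrile in the conductor-like model lowers the barrier in 46 of them, leaves it about the same in 36 and raises it in 18; this step is among the 46 with the lower barrier; in SMD acetonitrile lowers this step's barrier.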